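`C[CH:1]=[CH2:9].[CH3:6][N:8]=[CH2:2]`

Six atoms make up the ring of reacting atoms at the saddle point: C1, C2, N8, C6, H6 and C9. The two molecules that meet are `C[CH:1]=[CH2:9]` and `[CH3:6][N:8]=[CH2:2]`, and the product is `C[CH:1]([CH2:2][N:8]=[CH2:6])[CH3:9]`. In propene, C1 bears the methyl group and C9 is the methylene end. In the imine, C2 is the methylene carbon doubly bonded to N8, and C6 is the methyl carbon on N8 that carries H6.

Reading round the ring, C1-C2 forms and links the two molecules. C9-H6 forms, while C6-H6 breaks, so H6 passes from the imine's methyl group to the alkene's end. C1-C9 drops to a single bond. C2-N8 drops to a single bond, and C6-N8 rises to a double bond, so the product again holds a carbon-nitrogen double bond, now on the other side of N8.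

The saddle point and the minima on both sides were optimised at B3LYP-D3(BJ)/def2-SVP; the other levels are single points on those geometries. How high is the barrier at the geometry's own level, and how far does the number differ at the other levels? On convention, barriers are counted from the separated molecules; unless something else is named they are given in electronic energy, in the gas phase, at B3LYP-D3(BJ)/def2-SVP. The optimised structures yield a 25.1 kcal/mol barrier in electronic energy above the separated molecules at B3LYP-D3(BJ)/def2-SVP in the gas phase.

What does the dispersion term contribute to this number? With the term left out, the calculation finds a 31.3 kcal/mol barrier in electronic energy above the separated molecules at B3LYP/def2-SVP//B3LYP-D3(BJ)/def2-SVP in the gas phase. Stated as a difference, at B3LYP-D3(BJ)/def2-SVP, in electronic energy, the D3(BJ) dispersion term lowers the barrier, counted from the separated molecules, by 6.1 kcal/mol.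

The remaining level differs in both method and basis set. The single points there give a 32.4 kcal/mol barrier in electronic energy above the separated molecules at ωB97M-V/def2-TZVP//B3LYP-D3(BJ)/def2-SVP in the gas phase. Against the geometry's own level, in electronic energy in the gas phase, the change from B3LYP-D3(BJ)/def2-SVP to ωB97M-V/def2-TZVP//B3LYP-D3(BJ)/def2-SVP raises the barrier, counted from the separated molecules, by 7.3 kcal/mol.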